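Look at what has to be made and broken in `[CH:5]#[N+:7][S-:6].C1C[C:3](=[O:9])C1>>C1C[C:3]2(C1)[S:6][N:7]=[CH:5][O:9]2`. C5-O9 forms and S6-C3 forms: those are the two new bonds. C5-N7 drops to a double bond and O9-C3 drops to a single bond, and neither of these two is lost.

What are the molecules? On the left stands `[CH:5]#[N+:7][S-:6]`, a chain of three heavy atoms with N7 in the middle, C5 at one end and S6 at the other. As drawn, N7 carries the positive formal charge, S6 carries the negative one, and a triple bond ties C5 to N7. Beside it stands `[O:9]=[C:3]1CCC1`, cyclobutanone, a four-membered ring of carbons with one carbonyl group. Its carbonyl carbon is C3 and its oxygen is O9. On the right stands `C1=NSC2(CCC2)O1`. As drawn, from left to right, this step is a 1,3-dipolar cycloaddition of a nitrile sulfide to a carbonyl group.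

Now follow the atoms through the step. Which atoms of the chain take on a new partner? The two ends do: C5 takes O9 and S6 takes C3. N7 takes no new partner and stays between C5 and S6.

And what sits on the reacting atoms? C5 bears one hydrogen, and that is its only substituent. S6 bears no substituent at all, and N7 is its one neighbour in the reactant. O9 has C3 as its one neighbour in the ketone. C3 is a ring member, flanked by two methylene groups, and a third methylene group closes the ring between those two. The ring carries no further substituent.

What does the product look like at those same atoms? C3 now holds S6, O9 and its two methylene neighbours. C5 still bears its hydrogen and stands between O9 and N7. The chain of S6, N7 and C5 is intact, and O9 links C5 back to C3.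

Count the rings of the product. It is a spiro compound: a five-membered ring of sulfur, nitrogen, oxygen and two carbons shares one carbon with the four-membered ring. The formal charges of the left-hand side are gone from this structure.

Counted from the complex of the two partners, the energies are electronic, at B3LYP-D3(BJ)/def2-SVP in the gas phase; how far a bond has come is measured by the share made of its change in Wiberg bond order from end to end of the path. The barrier comes to 14.5 kcal/mol, the reaction energy to -24.6 kcal/mol. The saddle point in numbers: C5-O9 1.90 Å (bond order 0.35) and S6-C3 2.66 Å (bond order 0.32). There the two forming bonds have come 33% of their way on the mean; in its class, 56 steps computed alike, the median is 32% and eight of ten lie between 29% and 34%: this step lies at the upper edge of that span, within a point of its end. Halved at the median of their reaction energies, -23.5 kcal/mol, these steps show a median of 31% at the saddle points of the more downhill half and of 32% in the other half: within a point of each other: in this class the two halves do not part; this step is of the more downhill half. Taken class by class, 154 classes computed alike: the classes' saddle points lie at a median of 26% in the third with the most downhill median reaction energies (-108.0 kcal/mol to -35.0 kcal/mol), 39% in the middle third, 51% in the third at the uphill end (-10.0 kcal/mol to +38.3 kcal/mol); this step's class, at -23.5 kcal/mol, belongs to the middle third; for related steps textbooks know this direction, the more downhill the earlier the saddle point, as the Hammond postulate. Within 3 points of the median of this step's class: there lie eight of ten or more of its steps, and so much a next step of the class has to allow for. B3LYP-D3(BJ)/def2-SVP puts this step's reaction energy too high: on the same geometries ωB97M-V/def2-TZVP gives -32.5 kcal/mol. At ωB97M-V/def2-TZVP the median reaction energy for this step's class would be about -36 kcal/mol in place of -23.5 kcal/mol.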